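The first thought on seeing `C[S:8][O:9][CH2:2][C:4]#[C:5]c1ccc(Br)cc1>>C[S@@:8](=[O:9])[C:5](c1ccc(Br)cc1)=[C:4]=[CH2:2]` goes to the sulfur atom S8: on the left it carries a methyl group and O9, and on the right it has taken on C5 as well, while O9 has parted from the methylene carbon C2. C5 bears the bromophenyl ring on both sides, and C4 stands between it and C2. As drawn, C5-S8 forms and C2-O9 breaks. The C5-C4 triple bond drops to a double bond, C4-C2 rises to a double bond, and O9-S8 rises to a double bond.

As drawn, from left to right, this step is a [2,3]-sigmatropic rearrangement of a propargylic sulfenate to an allenyl sulfoxide.

The forecaster pictured S8 reaching across to C5 as O9 let go of C2. It reasoned that a weak sulfur-oxygen single bond and an alkyne would be traded for a strong sulfoxide bond and an allene conjugated with the aryl ring. The forecaster concluded that the step should be strongly downhill, and that its transition state should come early and resemble the reactant. The forecaster thought that the aryl ring on C5 should ease the approach of sulfur and keep the barrier on the lower side. The forecaster expected an early transition state to leave C2-O9 stretched only moderately. It reasoned that C5-S8 should still be long at that point because a large sulfur atom should bond at long range.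

Now the calculation. For the energy of the step, the setting, unless another is named: electronic energy, ωB97M-V/def2-TZVP//B3LYP-D3(BJ)/def2-SVP, the gas phase, with a barrier measured from the reactant at its lowest located minimum. The climb to the saddle point comes out as a 22.3 kcal/mol barrier at ωB97M-V/def2-TZVP//B3LYP-D3(BJ)/def2-SVP in the gas phase, in electronic energy, above the reactant at its lowest located minimum. The blind forecast of 19.0 kcal/mol for the barrier in electronic energy above the reactant at its lowest located minimum at ωB97M-V/def2-TZVP//B3LYP-D3(BJ)/def2-SVP in the gas phase lies 3.3 kcal/mol under the calculated value.

The optimised saddle point has a single imaginary frequency of 295i cm-1, and the path has a single stage. Of the stretching of the two forming and breaking bonds in the imaginary mode, C2-O9 makes up 77%.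

Next come the two bonds that the drawing makes and breaks. For the carbon-sulfur contact, the calculation sets C5-S8 at 1.87 Å at the product end of the path beside C5-S8 at 2.30 Å at the transition state. The forecast of 2.45 Å for C5-S8 is 0.15 Å longer than the calculated value and counts as a hit. The carbon-oxygen bond shows C2-O9 at 1.43 Å at the reactant end of the path and then C2-O9 at 1.90 Å at the transition state. The forecast of 1.95 Å for C2-O9 is 0.05 Å longer than the calculated value and counts as a hit.

How far has each bond travelled by the saddle point? By bond order is meant the Wiberg bond order in the IAO basis, by charge the IAO charge, at B3LYP-D3(BJ)/def2-SVP. Among the neighbouring bonds, the carbon chain holds a C4-C2 bond order of 1.43 at the transition state and a C5-C4 bond order of 2.22, and the sulfur-oxygen link holds an O9-S8 bond order of 1.13. Sulfur carries 0.33 e on S8 at the reactant end of the path beside 0.69 e on S8 at the transition state. Oxygen carries -0.50 e on O9 at the reactant end of the path beside -0.65 e on O9 at the transition state.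

Back at the two bonds of the drawing, the saddle point holds a C5-S8 bond order of 0.40 and a C2-O9 bond order of 0.47. C5-S8 stands at 52% of its change in bond order, and C2-O9 stands at 51% of its change in bond order. The two forming and breaking bonds have made 51% of their change in bond order on average. At the transition state, C5-S8 and C2-O9 are about equally far along.

What remains is the character of the saddle point as a whole. The blind forecast that the transition state would be early does not hold: this is a central transition state.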